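The forecaster saw the structures and the bonds that change, and it saw no number of the calculation. Here is the step as drawn: `c1(c(ccc(-[c:3]2c3c(N(CC3(C)C)c3ccccc3NC(=O)Nc3ccc(OC(F)(F)F)cc3)[c:5]([cH:7][cH:8]2)[O:10][C:2](C)(C)[CH:1]=[CH2:9])c1)F)F>>C12[C:5](=[O:10])[C@H:7]([CH2:9][CH:1]=[C:2](C)C)[CH:8]=[C:3](c3cc(c(cc3)F)F)C=1C(C)(CN2c1c(NC(=O)Nc2ccc(cc2)OC(F)(F)F)cccc1)C`. As drawn, the step is the Claisen rearrangement of an allyl aryl ether.

In the reactant, O10 sits on C5 of a benzene ring and is bonded to C2, which carries two methyl groups and the vinyl unit C1 and C9. C7, next to C5, carries a hydrogen. Between the two drawings, C9-C7 forms and C2-O10 breaks. C1-C2 becomes double and C9-C1 drops to a single bond. O10-C5 turns into a double bond as well, and C5 becomes a ketone carbon. C5-C7 and C7-C8 each drop to a single bond, while C8-C3 rises to a double bond. In the product, C7 carries its hydrogen and the new chain that ends in the two methyl groups.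

The forecaster reasoned that giving up the benzene ring should push the barrier up. A tertiary C2 should make the breaking bond weak. The forecaster thought that the leaving allyl part could carry some positive charge and that the ring part could take up the negative charge. It argued that the amino nitrogen on the ring should help as well. It concluded that these features should pull the barrier below that of a simple allyl aryl ether. The forecaster expected a stretched transition state because of the tertiary centre. It expected C2-O10 to be longer there than in an unsubstituted allyl ether, and it expected the forming C9-C7 bond to be stretched too.

The origin of the energies and structures is OrbMol v2, which is a neural network potential. Throughout, numbers mean gas-phase electronic energy, counted from the path's first minimum, except where stated.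

The step has a 32.8 kcal/mol barrier. The blind guess of 29.0 kcal/mol for the barrier proved 3.8 kcal/mol too low. For the step as a whole, the computation returns a reaction energy of 11.4 kcal/mol, between the path's two minima. The barrier belongs to a single starting conformer.

Now to the bonds themselves. For these, Wiberg bond orders stem from GFN2-xTB. The ring carbons show a C5-C7 bond order of 1.19 in the transition state, a C7-C8 bond order of 1.29 and a C8-C3 bond order of 1.49. The oxygen carries an O10-C5 bond order of 1.43. The allyl part shows a C1-C2 bond order of 1.42 and a C9-C1 bond order of 1.48.

The forming bond carries a C9-C7 bond order of 0.31. The optimised structures have C9-C7 measuring 1.57 Å at the product end of the path and C9-C7 at 2.19 Å in the transition state. The forecast of 2.50 Å for C9-C7 proved 0.31 Å too long.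

The breaking bond carries a C2-O10 bond order of 0.23. On this bond the computation gives a C2-O10 separation of 1.46 Å at the path's start and C2-O10 at 2.18 Å in the transition state. The forecast of 2.35 Å for C2-O10 proved 0.17 Å too long. The potential was trained to match ωB97M-V with def2-TZVPD. To agree with DFT on similar steps, the energy of the saddle point was lowered by three tenths of a kcal/mol.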